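How much does the barrier of this step depend on the level of theory?

Let us start with the ring in which the bonds change: at the saddle point it holds five reacting atoms. Here is the step as drawn: `C1CC[CH:4]=[N+:8]([O-:3])C1.c1coc(C[C:7]#[CH:2])n1>>c1coc(C[C:7]2=[CH:2][C@H:4]3CCCC[N:8]3[O:3]2)n1`. On the left stands a six-membered ring in which C4 is double-bonded to N8. N8 bears a formal positive charge and carries O3, which bears a formal negative charge. The partner is a terminal alkyne: C2 is its end carbon, and C7 is its inner carbon, which bears the methylene group leading to the second ring. Read across the arrow, C4-C2 forms and O3-C7 forms. C4-N8 drops to a single bond, and C2-C7 is drawn as a double bond in the product.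

As drawn, from left to right, this step is a 1,3-dipolar cycloaddition of a nitrone to an alkyne.

The saddle point and the minima on both sides were optimised at B3LYP-D3(BJ)/def2-SVP, and every other level is a single point on those geometries. The level is B3LYP-D3(BJ)/def2-SVP in the gas phase, the energies are given in electronic energy and a barrier is counted from the separated molecules, unless something else is named. Two questions are open. What does each other level do to the barrier, and how high is the barrier at each of them?

Take the dispersion term on its own to begin with: at B3LYP-D3(BJ)/def2-SVP, in electronic energy, the D3(BJ) dispersion term lowers the barrier, counted from the separated molecules, by 6.5 kcal/mol. Then comes one basis set after another. From B3LYP-D3(BJ)/def2-SVP to B3LYP-D3(BJ)/6-31G(d)//B3LYP-D3(BJ)/def2-SVP the barrier, counted from the separated molecules, moves by 0.4 kcal/mol: the two values count as about the same; both barriers are in electronic energy in the gas phase. Next, from B3LYP-D3(BJ)/def2-SVP to B3LYP-D3(BJ)/def2-TZVP//B3LYP-D3(BJ)/def2-SVP the barrier, counted from the separated molecules, rises by 4.4 kcal/mol; both barriers are in electronic energy in the gas phase. Now the name of the method changes as well: from B3LYP-D3(BJ)/def2-SVP to M06-2X/def2-TZVP//B3LYP-D3(BJ)/def2-SVP the barrier, counted from the separated molecules, rises by 6.0 kcal/mol; both barriers are in electronic energy in the gas phase. The series closes with one more name: from B3LYP-D3(BJ)/def2-SVP to ωB97M-V/def2-TZVP//B3LYP-D3(BJ)/def2-SVP the barrier, counted from the separated molecules, rises by 4.3 kcal/mol; both barriers are in electronic energy in the gas phase.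

With the shifts told, what are the barriers themselves, in the same order? With the saddle point and the minima on both sides kept as optimised at B3LYP-D3(BJ)/def2-SVP, the barrier in electronic energy above the separated molecules in the gas phase comes to 8.5 kcal/mol at B3LYP-D3(BJ)/def2-SVP, 15.0 kcal/mol at B3LYP/def2-SVP, 8.1 kcal/mol at B3LYP-D3(BJ)/6-31G(d), 12.9 kcal/mol at B3LYP-D3(BJ)/def2-TZVP, 14.5 kcal/mol at M06-2X/def2-TZVP and 12.8 kcal/mol at ωB97M-V/def2-TZVP.

Now the two ends of the path: what energy lies between the two sides of the step? The account opens with a reaction energy of -50.1 kcal/mol between the separate, relaxed molecules of the two sides, in electronic energy at B3LYP-D3(BJ)/def2-SVP in the gas phase. Next stands a reaction energy of -43.6 kcal/mol between the separate, relaxed molecules of the two sides, in electronic energy at B3LYP/def2-SVP//B3LYP-D3(BJ)/def2-SVP in the gas phase. The basis sets then bring a reaction energy of -51.2 kcal/mol between the separate, relaxed molecules of the two sides, in electronic energy at B3LYP-D3(BJ)/6-31G(d)//B3LYP-D3(BJ)/def2-SVP in the gas phase. After it comes a reaction energy of -42.0 kcal/mol between the separate, relaxed molecules of the two sides, in electronic energy at B3LYP-D3(BJ)/def2-TZVP//B3LYP-D3(BJ)/def2-SVP in the gas phase. The calculation continues with a reaction energy of -46.9 kcal/mol between the separate, relaxed molecules of the two sides, in electronic energy at M06-2X/def2-TZVP//B3LYP-D3(BJ)/def2-SVP in the gas phase. The account closes with a reaction energy of -50.3 kcal/mol between the separate, relaxed molecules of the two sides, in electronic energy at ωB97M-V/def2-TZVP//B3LYP-D3(BJ)/def2-SVP in the gas phase.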